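In `C[C@@H:8](c1ccc([N+](=O)[O-])cc1)[CH2:9][O:6][CH:2]=[O:7]>>C[C:8](c1ccc([N+](=O)[O-])cc1)=[CH2:9].[O:6]=[CH:2][OH:7]`, the bond H8-O7 has to form, while H8-C8 and C9-O6 have to break. The step drawn here, read from left to right, is an ester pyrolysis (syn elimination of an acid from a carboxylic or carbonic ester). In the reactant, C8 bears a methyl group, a ring carrying a nitro group, and H8. C9 is the methylene carbon that links C8 to O6, and O6 is joined to C2, which carries O7 as a double-bonded oxygen. On the product side, C8-C9 rises to a double bond, O6-C2 rises to a double bond, and C2-O7 drops to a single bond. At the saddle point, the reacting atoms H8, C8, C9, O6, C2 and O7 form a ring of six atoms.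

The saddle point and the minima on both sides were optimised at B3LYP-D3(BJ)/def2-SVP, and each other level is a single point on these structures. How high is the barrier of this step, and how far does its value differ from level to level? In what follows, energies are given in electronic energy at B3LYP-D3(BJ)/def2-SVP in the gas phase and a barrier is counted from the reactant at its lowest located minimum, unless something else is named.

Take a change of basis set alone: set against B3LYP-D3(BJ)/def2-SVP, B3LYP-D3(BJ)/def2-TZVP//B3LYP-D3(BJ)/def2-SVP moves the barrier, counted from the reactant at its lowest located minimum, by 0.1 kcal/mol: the two values count as about the same; both barriers are in electronic energy in the gas phase. Another pairing of functional and basis set comes next: set against B3LYP-D3(BJ)/def2-SVP, B3LYP/6-31G(d)//B3LYP-D3(BJ)/def2-SVP raises the barrier, counted from the reactant at its lowest located minimum, by 3.1 kcal/mol; both barriers are in electronic energy in the gas phase. With the basis set kept and another functional in place, set against B3LYP-D3(BJ)/def2-SVP, ωB97X-D/def2-SVP//B3LYP-D3(BJ)/def2-SVP raises the barrier, counted from the reactant at its lowest located minimum, by 5.1 kcal/mol; both barriers are in electronic energy in the gas phase. The remaining level changes both functional and basis set: set against B3LYP-D3(BJ)/def2-SVP, ωB97M-V/def2-TZVP//B3LYP-D3(BJ)/def2-SVP raises the barrier, counted from the reactant at its lowest located minimum, by 5.1 kcal/mol; both barriers are in electronic energy in the gas phase.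

What are the barriers themselves? The level of the structures assigns the step a barrier of 45.9 kcal/mol above the reactant at its lowest located minimum, in electronic energy at B3LYP-D3(BJ)/def2-SVP in the gas phase. The change of basis set brings a barrier of 46.0 kcal/mol above the reactant at its lowest located minimum, in electronic energy at B3LYP-D3(BJ)/def2-TZVP//B3LYP-D3(BJ)/def2-SVP in the gas phase. The second pairing brings a barrier of 49.0 kcal/mol above the reactant at its lowest located minimum, in electronic energy at B3LYP/6-31G(d)//B3LYP-D3(BJ)/def2-SVP in the gas phase. The step then has a barrier of 51.0 kcal/mol above the reactant at its lowest located minimum, in electronic energy at ωB97X-D/def2-SVP//B3LYP-D3(BJ)/def2-SVP in the gas phase. The remaining level assigns it a barrier of 51.0 kcal/mol above the reactant at its lowest located minimum, in electronic energy at ωB97M-V/def2-TZVP//B3LYP-D3(BJ)/def2-SVP in the gas phase.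

What separates `C[C@H](COC=O)c1ccc([N+](=O)[O-])cc1` from the two molecules `C=C(C)c1ccc([N+](=O)[O-])cc1` and `O=CO`? The level of the structures assigns the step a 16.4 kcal/mol reaction energy between the separate, relaxed molecules of the two sides, in electronic energy at B3LYP-D3(BJ)/def2-SVP in the gas phase. With the change of basis set, the step has an 11.4 kcal/mol reaction energy between the separate, relaxed molecules of the two sides, in electronic energy at B3LYP-D3(BJ)/def2-TZVP//B3LYP-D3(BJ)/def2-SVP in the gas phase. The second pairing brings a 14.2 kcal/mol reaction energy between the separate, relaxed molecules of the two sides, in electronic energy at B3LYP/6-31G(d)//B3LYP-D3(BJ)/def2-SVP in the gas phase. Next stands a 19.0 kcal/mol reaction energy between the separate, relaxed molecules of the two sides, in electronic energy at ωB97X-D/def2-SVP//B3LYP-D3(BJ)/def2-SVP in the gas phase. The remaining level assigns it a 14.8 kcal/mol reaction energy between the separate, relaxed molecules of the two sides, in electronic energy at ωB97M-V/def2-TZVP//B3LYP-D3(BJ)/def2-SVP in the gas phase.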